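In `C[CH:9]=[N+:7]=[N-:3].FC(F)[C:1]#[CH:8]>>C[C@@H:9]1[N:7]=[N:3][C:1](C(F)F)=[CH:8]1`, C9, the carbon end of the diazo compound, carries a methyl group and one hydrogen; it is bonded to N7, which bears a formal positive charge, and N7 to the terminal N3, which bears a formal negative charge. The alkyne has a difluoromethyl group on C1 and one hydrogen on C8. The step drawn here, read from left to right, is a 1,3-dipolar cycloaddition of a diazo compound to an alkyne. The product is a neutral ring of five atoms, in the order C9, N7, N3, C1, C8, with no formal charges. Two bonds are new: C9-C8 forms between the diazo carbon and the alkyne carbon that bears hydrogen, and N3-C1 forms between the terminal nitrogen and the carbon that bears the difluoromethyl group. C9-N7 drops to a single bond, and C8-C1, a triple bond in the alkyne, is a double bond in the ring. C9 is a stereocentre in the product, drawn as one enantiomer. Reaction energies are differences between the separate, relaxed molecules of the two sides; the energies are electronic, in the gas phase; both levels are run on one set of geometries, from B3LYP-D3(BJ)/def2-SVP. From B3LYP-D3(BJ)/def2-SVP to B3LYP-D3(BJ)/def2-TZVP this step's reaction energy goes from -59.9 kcal/mol to -54.9 kcal/mol: a shift of +5.0 kcal/mol. For this class (479 counted steps), the median shift is +5.4 kcal/mol and eight of ten fall between +4.5 kcal/mol and +7.5 kcal/mol; among those counted, this step lies inside that span. Given a further step of the class, add 5.4 kcal/mol to the value at B3LYP-D3(BJ)/def2-SVP, and the result estimates that step's reaction energy at B3LYP-D3(BJ)/def2-TZVP, allowing 2.1 kcal/mol, that span's farthest reach from its median; that margin is on the change of level alone. Worked on this step, -59.9 kcal/mol plus 5.4 kcal/mol makes -54.5 kcal/mol, against -54.9 kcal/mol at B3LYP-D3(BJ)/def2-TZVP; the difference, 0.4 kcal/mol, is inside the margin.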